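The forecaster thought of one question on seeing the structures: which end of the one molecule would reach for the other? The two molecules and their product are these: `[CH2:7]=[N+:6]=[N-:3].C[C:8](C)=[CH:9]C1CCC1>>C[C:8]1(C)[N:3]=[N:6][CH2:7][C@@H:9]1C1CCC1`.

The step drawn here, read from left to right, is a 1,3-dipolar cycloaddition of a diazo compound to an alkene.

Partner A is `[CH2:7]=[N+:6]=[N-:3]`, which bears N3, N6 and C7, and partner B is `C[C:8](C)=[CH:9]C1CCC1`, which bears C8 and C9. Partner A is a chain of three atoms, C7, N6 and N3, with a methylene end at C7 and a terminal nitrogen at N3. Partner B has its double bond between C8 and C9; C8 bears two methyl groups and C9 bears the cyclobutyl group. As drawn, two bonds form, C7-C9 and N3-C8, and a ring of five atoms closes in the product. C7-N6 drops to a single bond, and C9-C8 drops to a single bond as well.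

The forecaster reasoned that the carbon end of the dipole would be the orbital-rich terminus and would reach toward the alkene first. It reasoned that the two methyl groups on C8 would hold N3 back. The forecaster expected a tight C7-C9 and a long N3-C8 at the saddle point. The forecaster judged the alkene a mediocre partner for the dipole, and it reasoned that this should raise the barrier above the complex. The forecaster concluded that both forming bonds would stand distant from their final lengths, and that the transition state would be early.

Each of these claims needs a number of its own. What has to be known at the outset is what kind of path this is. The path has a single stage, and the saddle point carries a single imaginary frequency of 464i cm-1. What moves in that mode? C7-C9 makes up 62% of the stretching of the two forming bonds in the imaginary mode, and N3-C8 makes up 38% of the stretching of the two forming bonds in the imaginary mode.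

Then the geometry, one bond at a time. The optimised structure has C7-C9 measuring 2.26 Å at the transition state. The forecast of 2.20 Å for C7-C9 is 0.06 Å shorter than the calculated value and counts as a hit. The second new bond comes next, with N3-C8 measuring 2.30 Å. The forecast of 2.60 Å for N3-C8 is 0.30 Å longer than the calculated value. To judge such distances, the end of the path is needed too, and there the calculation has C7-C9 measuring 1.54 Å at the product end of the path, beside N3-C8 measuring 1.51 Å.

A distance is one measure of a bond, and its order is another. By bond order is meant the Wiberg bond order in the IAO basis, by charge the IAO charge, at B3LYP-D3(BJ)/def2-SVP. In the calculation, the bond order of C7-C9 at the transition state, 0.34, is larger than that of N3-C8, 0.27. The three bonds inside the two partners stand at a bond order of 1.30 for C7-N6 at the transition state, a bond order of 1.53 for C9-C8 and a bond order of 2.27 for N6-N3. How far has the whole event come at this point? C7-C9 has covered 35% of the way to its product bond order, and N3-C8 has covered 29% of the way to its product bond order. On average the two forming bonds stand at 32% of their change in bond order, with a synchronicity of 0.91 at the transition state. The blind forecast that the transition state would be early holds: this is an early transition state.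

Has charge passed between the partners by then? Partner A has given up 0.04 e of charge at the transition state, and partner B has taken up 0.04 e of charge at the transition state. Which pair of frontier orbitals faces each other across the narrowest gap? The gap from the HOMO of partner B to the LUMO of partner A at B3LYP-D3(BJ)/def2-SVP, 4.9 eV, is smaller than the gap from the HOMO of partner A to the LUMO of partner B at B3LYP-D3(BJ)/def2-SVP, 6.7 eV.

What remains to be known is the cost of getting there. What follows is electronic energy at ωB97M-V/def2-TZVP on geometries from B3LYP-D3(BJ)/def2-SVP in the gas phase, with each barrier counted from the complex of the two partners, wherever nothing else is named. The cost has a part that belongs to each partner. The electronic distortion energy of partner A at B3LYP-D3(BJ)/def2-SVP in the gas phase, 19.7 kcal/mol, is larger than that of partner B, 8.4 kcal/mol. Against those stands an electronic interaction energy of -13.8 kcal/mol between the two distorted partners at the transition state at B3LYP-D3(BJ)/def2-SVP in the gas phase. What lies at the far end of the path? The calculation arrives at a -36.1 kcal/mol reaction energy at ωB97M-V/def2-TZVP//B3LYP-D3(BJ)/def2-SVP in the gas phase, in electronic energy, between the minima at the two ends of the path.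

How high, then, is the climb? One figure for it is a barrier of 14.4 kcal/mol at B3LYP-D3(BJ)/def2-SVP in the gas phase, in electronic energy, above the separated molecules. The figure that closes the question is a barrier of 21.9 kcal/mol at ωB97M-V/def2-TZVP//B3LYP-D3(BJ)/def2-SVP in the gas phase, in electronic energy, above the complex of the two partners. The blind forecast of 18.0 kcal/mol for the barrier in electronic energy above the complex of the two partners at ωB97M-V/def2-TZVP//B3LYP-D3(BJ)/def2-SVP in the gas phase lies 3.9 kcal/mol under the calculated value.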